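`c1ccc([N+:3](=[CH2:2])[O-:4])cc1.C[C:6]#[C:1]CC#N`

As someone who makes compounds like these, I start with what sits around the reacting atoms. One partner is the same every time, the nitrone `[CH2:2]=[N+:3]([O-:4])c1ccccc1`: a phenyl group on the positively charged N3, a bare methylene end at C2 and a negatively charged oxygen, O4. The other partner is an alkyne with a methyl group on C6 and a varying group on C1. Here is the cyanomethyl case with its labels: `c1ccc([N+:3](=[CH2:2])[O-:4])cc1.C[C:6]#[C:1]CC#N>>C[C:6]1=[C:1](CC#N)[O:4][N:3](c2ccccc2)[CH2:2]1`. In all four members C2-C6 forms and O4-C1 forms, and the reacting atoms form a ring of five atoms at the transition state. C2-N3 drops to a single bond. The product ring holds N3, O4, C1, C6 and C2, with the phenyl group still on N3, the methyl group still on C6 and a double bond left between C1 and C6.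

Only the group on C1 changes, and it sits directly on the carbon that ends up bonded to O4. Two of the alkynes carry an open chain there. `C[C:6]#[C:1]CC#N` has the cyanomethyl group, with one carbon between C1 and the cyano group, and `C[C:6]#[C:1]C(F)F` has the difluoromethyl group, with both fluorines on the carbon attached to C1. The other two carry a five-membered ring joined through a ring carbon. `CC#Cc1ncco1` has the oxazol-2-yl group, whose attachment carbon lies between the ring nitrogen and the ring oxygen, and `CC#Cc1ccco1` has the 2-furyl group, whose attachment carbon lies next to the ring oxygen.

The forecaster reasoned that the group on C1 would decide the barrier by how well it could take up the charge developing at that carbon. The forecaster expected that the oxazol-2-yl group would give the lowest barrier, since that electron-poor ring should draw density out of C1 and spread it. The 2-furyl group should come second, since the forecaster thought that its electron-rich ring would donate back through its oxygen. The difluoromethyl group should come third, since it would pull through the single bonds alone and offer no conjugation. The cyanomethyl group should have the highest barrier, since its cyano group would stand one carbon further out and would leave C1 closest to a plain alkyl-substituted alkyne.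

Now for energies: here the level is ωB97M-V/def2-TZVP//B3LYP-D3(BJ)/def2-SVP in the gas phase, energies are told in electronic energy and a barrier is measured from the complex of the two partners, save where something else is named. The blind forecast that the barriers would rise in the order the oxazol-2-yl member, the 2-furyl member, the difluoromethyl member and the cyanomethyl member does not hold: in rising order of the barrier in electronic energy above the complex of the two partners at ωB97M-V/def2-TZVP//B3LYP-D3(BJ)/def2-SVP in the gas phase: the difluoromethyl member, 15.3 kcal/mol; the cyanomethyl member, 16.7 kcal/mol, and the oxazol-2-yl member, 17.2 kcal/mol, and the 2-furyl member, 17.4 kcal/mol, about the same. Those four barriers span a range of 2.1 kcal/mol between the lowest and the highest value of the barrier in electronic energy above the complex of the two partners at ωB97M-V/def2-TZVP//B3LYP-D3(BJ)/def2-SVP in the gas phase in the series.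

What else shifts from one member to the next? Take the whole reaction, start to finish. In rising order of the reaction energy in electronic energy between the minima at the two ends of the path at ωB97M-V/def2-TZVP//B3LYP-D3(BJ)/def2-SVP in the gas phase: the cyanomethyl member, -47.0 kcal/mol, and the difluoromethyl member, -46.6 kcal/mol, and the 2-furyl member, -46.1 kcal/mol, and the oxazol-2-yl member, -46.0 kcal/mol, about the same.

The next thing to look at is the transition state, and for that bond orders are Wiberg bond orders in the IAO basis, at B3LYP-D3(BJ)/def2-SVP. The transition state is early in all four members.

The open-chain groups come next. C2-C6 stands at 33% of its change in bond order at the transition state of the cyanomethyl member, and O4-C1 stands at 27% of its change in bond order. C2-C6 stands at 33% of its change in bond order at the transition state of the difluoromethyl member, and O4-C1 stands at 27% of its change in bond order.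

Then the two rings. C2-C6 stands at 35% of its change in bond order at the transition state of the 2-furyl member, and O4-C1 stands at 20% of its change in bond order. C2-C6 stands at 38% of its change in bond order at the transition state of the oxazol-2-yl member, and O4-C1 stands at 22% of its change in bond order. C2-C6 is further along than O4-C1 at the transition state of the oxazol-2-yl member.

How evenly do the two new bonds grow across the four members? In rising order of the synchronicity at the transition state: the oxazol-2-yl member, 0.72, and the 2-furyl member, 0.74, about the same; the cyanomethyl member, 0.89, and the difluoromethyl member, 0.89, about the same.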